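Let us begin with what the forecaster had in front of it: the structures, the bonds that change, the level, the medium and the question. It had no number from the calculation. We put the step on the board as it was given: `O=[N+]([O-])c1cccc([C:9]2=[CH:7][CH:3]=[CH:1][CH2:8][S:4](=O)(=O)[CH2:5]2)c1>>O=[N+]([O-])c1cccc([C:9](/[CH:7]=[CH:3]\[CH:1]=[CH2:8])=[CH2:5])c1.O=[S:4]=O`. The step drawn here, read from left to right, is a cheletropic loss of sulfur dioxide from a 2,7-dihydrothiepine 1,1-dioxide to a hexa-1,3,5-triene whose middle double bond is cis along the chain.

Reading the drawing, we count a seven-membered ring. Within it S4 is bonded to C5 and to C8, and S4 also carries two oxygens. Double bonds join C9 to C7 and C3 to C1, and C9 bears the nitrophenyl ring. C8-S4 and C5-S4 break, and the sulfur leaves with its two oxygens as sulfur dioxide. C8-C1 rises to a double bond, as do C3-C7 and C9-C5, and C1-C3 and C7-C9 each drop to a single bond. C8 and C5 become the two methylene ends of the chain.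

The forecaster reasoned that the product would gain a conjugated triene extended into the nitrophenyl ring. It reasoned that this gain should ease the loss of sulfur dioxide. The forecaster argued that the two breaking bonds would differ. It reasoned that C5 stood next to C9 and its styrene-like alkene. The forecaster thought that radical or zwitterionic character at C5 would draw on both the allylic system and the aryl ring, but it was mistaken about the ring, which sits on the middle carbon of that allyl unit and so cannot delocalise such character. The forecaster also wrongly took C8 to be merely allylic, when a radical or charge there can spread through the diene into the aryl ring. The forecaster expected C5-S4 to stretch further than C8-S4 at the saddle point. The saddle point would lie roughly midway in bond breaking, neither early nor late.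

Now we turn to the computed structures, starting with the two bonds at sulfur. The optimised reactant has a C8-S4 distance of 1.85 Å at the reactant end of the path and a C5-S4 distance of 1.84 Å. Along the path we come to a C8-S4 distance of 2.56 Å at the transition state. The forecast of 2.25 Å for C8-S4 came out 0.31 Å too short. Its partner at sulfur comes in with a C5-S4 distance of 2.20 Å. The forecast of 2.45 Å for C5-S4 came out 0.25 Å too long.

Distances are one measure, and we want a second one on the board. Bond orders are Wiberg bond orders in the IAO basis and charges are IAO charges, at B3LYP-D3(BJ)/def2-SVP. The breaking pair shows C8-S4 with a bond order of 0.17 at the transition state and C5-S4 with a bond order of 0.38. Along the carbon chain we write down C8-C1 with a bond order of 1.62, C3-C7 with a bond order of 1.55 and C9-C5 with a bond order of 1.38. Beside them stand C1-C3 with a bond order of 1.28 and C7-C9 with a bond order of 1.29. For the sulfur atom we note a charge of 1.91 e on S4 at the reactant end of the path, and next to it we set a charge of 1.46 e on S4 at the transition state.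

How far has each breaking bond come on its way? C8-S4 has made 76% of its change in bond order, and C5-S4 has made 52% of its change in bond order. On average the two breaking bonds stand at 64% of their change in bond order. The blind forecast that the transition state would be central does not hold: the saddle point is late. Looking along the reaction coordinate, the path has a single stage. Along the path C8-S4 changes before C5-S4.

That leaves the energy, which we have kept for the end of the board. Energies are given in electronic energy at ωB97M-V/def2-TZVP//B3LYP-D3(BJ)/def2-SVP in the gas phase, unless something else is named, and a barrier is counted from the minimum at the reactant end of the path. For the overall balance of the step we note a reaction energy of 21.8 kcal/mol in electronic energy between the minima at the two ends of the path at ωB97M-V/def2-TZVP//B3LYP-D3(BJ)/def2-SVP in the gas phase. The climb to the saddle point is the last item we write up. The barrier in electronic energy above the minimum at the reactant end of the path in the gas phase, always with the saddle point and the minima on both sides as optimised at B3LYP-D3(BJ)/def2-SVP, comes to 21.2 kcal/mol at B3LYP-D3(BJ)/def2-SVP, 23.5 kcal/mol at B3LYP-D3(BJ)/6-31G(d), 35.1 kcal/mol at PBE0-D3(BJ)/def2-TZVP, 32.4 kcal/mol at ωB97X-D/6-311+G(d,p) and 38.2 kcal/mol at ωB97M-V/def2-TZVP. The blind forecast of 28.0 kcal/mol for the barrier in electronic energy above the minimum at the reactant end of the path at ωB97M-V/def2-TZVP//B3LYP-D3(BJ)/def2-SVP in the gas phase came out 10.2 kcal/mol too low.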